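Look at the structures as drawn, everyone: `CC[N+:7](=[CH2:4])[C-:6](C#N)[C:2](C(C)(C)C)=[O:3]>>CC[N:7]1[CH2:4][O:3][C:2](C(C)(C)C)=[C:6]1C#N`. What sits on the reacting atoms? C4 is a methylene end on N7, and N7 also bears an ethyl group and carries the formal plus charge. C6 carries the formal minus charge and holds a cyano group. Next to C6 stands C2, which bears a tert-butyl group and the oxygen O3.

As drawn, from left to right, this step is a ring closure of an acyl azomethine ylide to a 4-oxazoline.

Which bonds must change? C4-O3 forms. N7-C4 drops to a single bond, C2-O3 drops to a single bond, and C6-C2 rises to a double bond. The product holds a five-membered ring.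

Now you can ask the real questions. How high is the climb to the saddle point? And when you say "the barrier", which number do you mean? One saddle point can carry several correct values. Take this as your convention: the setting, unless another is named: electronic energy, ωB97M-V/def2-TZVP//B3LYP-D3(BJ)/def2-SVP, the gas phase, with a barrier measured from the reactant at its lowest located minimum.

On that footing, the calculation finds a 5.8 kcal/mol barrier in electronic energy above the reactant at its lowest located minimum at ωB97M-V/def2-TZVP//B3LYP-D3(BJ)/def2-SVP in the gas phase.

What happens when you leave the bare electronic energy? Zero-point energy is the vibrational energy that a molecule keeps even in its lowest vibrational state. With that term included, you have a 5.6 kcal/mol barrier in electronic energy with zero-point energy above the reactant at its lowest located minimum at ωB97M-V/def2-TZVP//B3LYP-D3(BJ)/def2-SVP in the gas phase.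

And enthalpy? That kind of energy brings a 5.2 kcal/mol barrier in enthalpy above the reactant at its lowest located minimum at ωB97M-V/def2-TZVP//B3LYP-D3(BJ)/def2-SVP in the gas phase.

Free energy comes next, with a 6.1 kcal/mol barrier in free energy (harmonic, 1 atm) above the reactant at its lowest located minimum at ωB97M-V/def2-TZVP//B3LYP-D3(BJ)/def2-SVP in the gas phase.

Now treat the low modes differently, and you reach a 6.0 kcal/mol barrier in free energy (low modes after Grimme, 1 atm) above the reactant at its lowest located minimum at ωB97M-V/def2-TZVP//B3LYP-D3(BJ)/def2-SVP in the gas phase.

The standard state comes last, with a 6.1 kcal/mol barrier in free energy (harmonic, 1 M) above the reactant at its lowest located minimum at ωB97M-V/def2-TZVP//B3LYP-D3(BJ)/def2-SVP in the gas phase and a 6.0 kcal/mol barrier in free energy (low modes after Grimme, 1 M) above the reactant at its lowest located minimum at ωB97M-V/def2-TZVP//B3LYP-D3(BJ)/def2-SVP in the gas phase.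

From where do you count? The minimum at the end of the path is a starting point of its own, and from there the calculation has a 5.8 kcal/mol barrier in electronic energy above the minimum at the reactant end of the path at ωB97M-V/def2-TZVP//B3LYP-D3(BJ)/def2-SVP in the gas phase.

Where does the step lead?

The step shows a reaction energy that comes to -3.6 kcal/mol in electronic energy between the minima at the two ends of the path at B3LYP-D3(BJ)/def2-SVP in the gas phase.

The step has a reaction energy that comes to -10.0 kcal/mol in electronic energy between the minima at the two ends of the path at ωB97M-V/def2-TZVP//B3LYP-D3(BJ)/def2-SVP in the gas phase.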